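Notes to self on this step, starting with what sits at the reacting atoms in `CS(=O)(=O)[N:9]=[N+:6]=[N-:7].Brc1ccc(C[C:8]#[CH:5])cc1>>CS(=O)(=O)[n:9]1[n:6][n:7][cH:5][c:8]1Cc1ccc(Br)cc1`. On the left, `CS(=O)(=O)[N:9]=[N+:6]=[N-:7]` is methanesulfonyl azide. Its nitrogen chain runs N9, N6, N7, with double bonds drawn along it, a formal plus charge on N6 and a formal minus charge on N7. N9 is the inner end of the chain and bears the sulfonyl sulfur, which carries two oxygens and a methyl group. N7 is the outer end and bears nothing else. The partner, `[CH:5]#[C:8]Cc1ccc(Br)cc1`, is a terminal alkyne. C5 bears the alkyne's one hydrogen. C8 bears a methylene group, and that methylene links the alkyne to a benzene ring with bromine in the para position.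

The step drawn here, read from left to right, is a 1,3-dipolar cycloaddition of an azide to an alkyne.

Now the atoms, pair by pair. Two bonds form: N9-C8 joins the sulfonyl-bearing nitrogen to the alkyne carbon with the methylene group, and N7-C5 joins the outer nitrogen to the alkyne carbon with the hydrogen. No drawn bond breaks, and no atom or group leaves or moves to another atom. C8-C5 is drawn as a triple bond on the left and belongs to a ring on the right. N6-N7 is drawn as a double bond between the two formally charged nitrogens on the left, and it also belongs to that ring on the right. What is new in the product is a five-membered triazole ring with its three nitrogens in a row, where the sulfonyl group on N9 stands next to the methylene group on C8.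

Counted from the separated molecules: electronic energies, gas phase, geometries from B3LYP-D3(BJ)/def2-SVP throughout. This step's barrier is 18.6 kcal/mol at B3LYP/def2-SVP and 7.1 kcal/mol at B3LYP-D3(BJ)/def2-SVP: it moves by -11.5 kcal/mol. For that change the class's median is -6.6 kcal/mol over 131 steps computed alike; eight of ten lie between -8.0 kcal/mol and -5.2 kcal/mol; this step lies under the lower end of that span. What to allow for on a next step of this class computed alike: 1.4 kcal/mol around the barrier at B3LYP/def2-SVP with the class's median added, as in eight of ten or more of these steps. For this step the sum did not come within the allowance: 12.0 kcal/mol, 4.9 kcal/mol from its barrier at B3LYP-D3(BJ)/def2-SVP; taken as it is, the barrier at B3LYP/def2-SVP misses that at B3LYP-D3(BJ)/def2-SVP by 11.5 kcal/mol; this step is one of the 131 steps counted.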